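At the reactant end of the path, before any bond has started to change, one molecule stands alone, a ketone with a silyl group on the carbon next to its carbonyl carbon. The step as drawn is `C[SiH:2](C)[CH2:3][C:9](c1c(F)c(F)c(F)c(F)c1F)=[O:4]>>C[SiH:2](C)[O:4][C:9](c1c(F)c(F)c(F)c(F)c1F)=[CH2:3]`. The step drawn here, read from left to right, is a 1,3-shift of a silyl group from carbon to oxygen.

Si2 is a silicon atom with four neighbours: two methyl groups, one hydrogen and the methylene carbon C3. C3 carries two hydrogens and has two heavy neighbours, Si2 and C9. C9 is the carbonyl carbon: it is joined to C3, doubly bonded to O4, and also bound to a pentafluorophenyl group. That group is a six-membered carbon ring in which every position other than the one attached to C9 bears a fluorine atom, the two ring carbons next to the attachment point included. O4 has C9 as its sole neighbour in the ketone. Read along the chain, the four reacting atoms run Si2, C3, C9, O4, with Si2 and O4 at its two ends and unbonded in the reactant.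

Between the two ends of the path, four bonds change. Si2-O4 forms, a new bond that joins the two ends of that chain. Si2-C3 breaks, so the silyl group leaves carbon for oxygen. C3-C9 rises to a double bond. C9-O4 drops to a single bond.

The product is a silyl enol ether. O4 now bridges Si2 and C9. C3 is a terminal methylene end, with its two hydrogens and with C9 as its sole heavy neighbour. C9 still holds the pentafluorophenyl group, and Si2 keeps both methyl groups and its hydrogen. The groups beside the reacting atoms are the two methyl groups and the hydrogen on Si2, the two hydrogens on C3, and the pentafluorophenyl group on C9, and each of them stands in the same place at both ends of the path. Reactant and product are single molecules made of the same atoms, and they are isomers.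

Energies are electronic, at B3LYP-D3(BJ)/def2-SVP in the gas phase, counted from the minimum at the reactant end of the path; how far a bond has come means the share made of its change in Wiberg bond order between the path's two ends. The step has a barrier of 35.5 kcal/mol and a reaction energy of -8.7 kcal/mol. At the saddle point Si2-O4 measures 1.98 Å (bond order 0.41) and Si2-C3 measures 2.28 Å (bond order 0.38). There the two forming and breaking bonds have come 54% of their way on the mean; in its class, 56 steps computed alike, the median is 54% and eight of ten lie between 52% and 55%: this step lies at that median. Of these steps the half with a reaction energy of -7.7 kcal/mol or under has its saddle points at a median of 54%, the other half at 54%: within a point of each other: in this class the two halves do not part; this step is of the more downhill half. Three classes, computed alike and ordered by their median reaction energies, each with that median and, behind it, the median of how far the bonds have come at its saddle points: a Diels-Alder reaction with an alkyne as the dienophile, 78 steps: -54.9 kcal/mol, 29%; this step's class, 56 steps: -7.7 kcal/mol, 54%; a 1,5-electrocyclisation of a vinyldiazo compound to a 3H-pyrazole, 70 steps: -2.4 kcal/mol, 41%. Within 2 points of the median of this step's class: there lie eight of ten or more of its steps, and so much a next step of the class has to allow for. At the more reliable ωB97M-V/def2-TZVP the median reaction energy for the 1,5-electrocyclisation of a vinyldiazo compound to a 3H-pyrazole would be about -9 kcal/mol in place of -2.4 kcal/mol.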